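`Fc1cc(F)cc([C:9]([CH:6]=[C:2]=[O:1])=[O:4])c1.CO[C:3]#[CH:7]>>CO[c:3]1[o:4][c:9](-c2cc(F)cc(F)c2)[cH:6][c:2](=[O:1])[cH:7]1`

`Fc1cc(F)cc([C:9]([CH:6]=[C:2]=[O:1])=[O:4])c1.C[C:3]#[CH:7]>>C[c:3]1[o:4][c:9](-c2cc(F)cc(F)c2)[cH:6][c:2](=[O:1])[cH:7]1`

Read from left to right, both reactions drawn here are of one class: each is a [4+2] cycloaddition of an alpha-oxoketene with an alkyne to a 4H-pyran-4-one.

One group separates the two reactions: the substituent on C3 of the alkyne is a methoxy group, bonded through its oxygen, in the methoxy member and a methyl group in the methyl member. C3 is an atom that gains a bond, so the changed group stands directly on a reacting atom. The alkyne is methoxyethyne in the methoxy member and propyne in the methyl member; in each, C3 is triply bonded to C7, which carries a hydrogen.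

The other molecule is identical in both reactions. Its ketene unit consists of O1, C2 and C6. C6 carries a hydrogen and is bonded to C9, a ketone carbon that holds O4 and an aryl ring with two fluorine atoms, each meta to C9.

In both reactions O4-C3 and C2-C7 form, and the drawing marks no bond as broken. O4-C9 drops to a single bond, C6-C2 drops to a single bond, and C9-C6 rises to a double bond. C3-C7, a triple bond in the alkyne, is a double bond in the product.

Each product is a pyranone, with a ring of six members: five carbon atoms and one oxygen. Around this ring lie O4, C3, C7, C2, C6 and C9. C2 holds O1 as the ring carbonyl, C9 holds the aryl ring, and C3 keeps the changed group.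

At 1.0 kcal/mol or less a gap counts as too close to call; electronic energy and the gas phase apply to every barrier here; one set of geometries, from B3LYP-D3(BJ)/def2-SVP, serves both levels; the zero of both barriers is the separated molecules.

At B3LYP/def2-SVP one finds a barrier of 8.2 kcal/mol for the methoxy member and of 17.1 kcal/mol for the methyl member; the gap is 8.9 kcal/mol, and the lower barrier is the methoxy member's.

At B3LYP-D3(BJ)/def2-SVP the calculation gives 2.5 kcal/mol for the methoxy member and 11.7 kcal/mol for the methyl member, a gap of 9.2 kcal/mol with the methoxy member as the lower.

Going from B3LYP/def2-SVP to B3LYP-D3(BJ)/def2-SVP, the barrier of the methoxy member moves by -5.7 kcal/mol, that of the methyl member by -5.4 kcal/mol: the gap (the methyl member's barrier less the methoxy member's) goes from +8.9 kcal/mol to +9.2 kcal/mol and so moves by 0.3 kcal/mol.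

For the 299 pairs counted in this class, which 216 reactions make up, barriers move by 5.7 kcal/mol in the median, gaps by 0.3 kcal/mol, each taken without its sign; in eight of ten pairs the gap moves by 0.6 kcal/mol at most; among the 177 pairs with a called gap at B3LYP/def2-SVP the order is the same at B3LYP-D3(BJ)/def2-SVP for 172, the other way round for none and too close to call for 5; this pair is among those counted.

Should a further pair of this class come up, take the gap at B3LYP/def2-SVP as the estimate of the gap at B3LYP-D3(BJ)/def2-SVP, usually to within 0.6 kcal/mol; against a gap's 0.3 kcal/mol, a barrier's own median move is 5.7 kcal/mol: twice as much or more; none of these numbers says how accurate either level is.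

With 0.3 kcal/mol, the move of this pair's gap lies within the allowance of 0.6 kcal/mol; the order of the two holds, with the methoxy member the lower at B3LYP/def2-SVP as at B3LYP-D3(BJ)/def2-SVP.

How often such an estimate holds was counted on some computed cases of the class; for further cases it may hold less often.

The barriers are better taken from ωB97M-V/def2-TZVP, which on the same geometries gives 8.9 kcal/mol for the methoxy member and 19.4 kcal/mol for the methyl member.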